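Which bonds change in the step `C[CH:5](C)[CH3:8].N/[CH:9]=[CH:4]\O>>C[C:5](C)=[CH2:8].N[CH2:9][CH2:4]O`, and how high is its barrier?

The bonds change in a ring of six reacting atoms at the saddle point, made up of C5, H5, C4, C9, H8 and C8 in that sequence. The class of this step gathers steps that start from two molecules, drawn from a public data set and recomputed at one level, in each of which, as here, two carbon-hydrogen bonds form, two carbon-hydrogen bonds break, a carbon-carbon single bond becomes a double bond and a carbon-carbon double bond becomes a single bond. In the steps of one class the same bonds change and the same ones share an atom; the members have at most 10 non-hydrogen atoms.

One molecule is isobutane. Its central carbon, C5, bears the hydrogen H5 and three methyl groups, and one of these methyl groups has the carbon C8, whose three hydrogens include H8. The other molecule is an open chain of two carbons joined by the C9-C4 double bond. C9 bears an amino group and one hydrogen, C4 bears a hydroxyl group and the other hydrogen of the chain, and the amino and hydroxyl groups stand cis as drawn. C8-H8 breaks and C9-H8 forms, which places H8 on the carbon with the amino group. C5-H5 breaks and C4-H5 forms, which places H5 on the carbon with the hydroxyl group. C5-C8 rises to a double bond in isobutene, where C8 bears two hydrogens and C5 two methyl groups. C9-C4 drops to a single bond in ethanolamine, where C9 bears the amino group and two hydrogens, and C4 the hydroxyl group and two hydrogens.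

B3LYP-D3(BJ)/def2-SVP for energies, geometries and harmonic frequencies alike, ideal gases at 298.15 K and 1 atm each; in this class two molecules meet at the saddle point, and barriers count from the separated molecules. The Gibbs free energy of activation is the electronic barrier plus the changes in zero-point energy and thermal enthalpy, plus the entropy term, which is minus the temperature times the change in entropy. A correction of +7.9 kcal/mol leads from this step's barrier of 48.4 kcal/mol in electronic energy to 56.3 kcal/mol in free energy. Two molecules become one unit at the saddle point, so free motion turns into vibration: the entropy term alone comes to +12.1 kcal/mol. 74 steps of the class are counted: their median correction is +8.1 kcal/mol, and four of five run from +7.2 kcal/mol to +9.0 kcal/mol; this step's correction lies inside that range. An estimate for a further step of the class: its electronic barrier and 8.1 kcal/mol on top, give or take 0.9 kcal/mol; at least four counted steps in five bear that out. Here: 48.4 kcal/mol plus 8.1 kcal/mol makes 56.5 kcal/mol, against 56.3 kcal/mol computed: 0.2 kcal/mol apart, inside the margin. With the geometries unchanged, a better level, ωB97M-V/def2-TZVP, gives this step an electronic barrier of 57.5 kcal/mol.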